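Student: How high is the barrier when the carbonyl carbon in `CC12C=CCC1CC2=O` moves across to give `CC1=CC2CC1CC2=O`, and what does the transition state look like?

Tutor: Let us start where a forecaster who saw only the two drawings started. The forecaster thought of the step as a shift of the carbonyl carbon from one end of a three-carbon unit to the other end. You can follow that in the labelled reaction, `C[C:1]12C(C[C:6]1=O)C[CH:3]=[CH:2]2>>C[C:1]1=[CH:2][CH:3]2CC1C[C:6]2=O`. C6 is the carbonyl carbon. C1 is the ring carbon that carries the methyl group. The C6-C1 bond breaks, and the C3-C6 bond forms. On the drawings, C1-C2 rises to a double bond, and C3-C2 drops to a single bond. The reacting atoms C1, C2, C3 and C6 make a ring of four atoms at the transition state.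

The forecaster reasoned that such a migration would be no easy process in a fused bicyclic frame. It reasoned that the old bond to the carbonyl carbon would have to stretch a good way before bonding to C3 could develop. The forecaster pictured one radical-like centre on C6 and a second one spread over C1, C2 and C3. Both partial bonds were expected to be long, with the breaking one expected to be somewhat the shorter of the two. The forecaster judged that this nearly symmetric arrangement should put the saddle point in the middle of the path. For the height, the forecaster argued that a whole carbon-carbon bond would be given up before the new bond could pay much back, so it expected a climb above what ordinary pericyclic steps cost.

Now to the optimised structures, geometry before energy. In the starting ketone the migrating bond shows a C6-C1 distance of 1.54 Å at the reactant end of the path. At the saddle point the calculation finds a C6-C1 distance of 2.06 Å at the transition state. For this breaking bond, the forecast of 2.20 Å for C6-C1 was 0.14 Å too long, which counts as a hit. The partner contact across the four-atom ring has a C3-C6 distance of 2.28 Å. The forecast of 2.30 Å for C3-C6 was 0.02 Å too long, which counts as a hit.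

Distances tell you where the atoms stand; bond orders tell you how much bonding there is. A word on definitions: the bond orders are of Wiberg's kind, in the IAO basis and the charges are IAO charges, at B3LYP-D3(BJ)/def2-SVP. By that measure C6-C1 stands at 63% of its change in bond order at the transition state, while C3-C6 stands at 29% of its change in bond order. In the three-carbon unit the computed values are a bond order of 1.24 for C1-C2 and a bond order of 1.32 for C3-C2. Averaged over the pair, the two forming and breaking bonds have made 46% of their change in bond order on average. Concerning the place of the saddle point on the path, the blind forecast that the transition state would be central holds: the transition state is central.

That leaves your question about the height. The convention comes once: energies are given in electronic energy at ωB97M-V/def2-TZVP//B3LYP-D3(BJ)/def2-SVP in the gas phase, unless something else is named, and a barrier is counted from the minimum at the reactant end of the path. The climb from the starting ketone to the saddle point comes out as a barrier of 51.7 kcal/mol in electronic energy above the minimum at the reactant end of the path at ωB97M-V/def2-TZVP//B3LYP-D3(BJ)/def2-SVP in the gas phase. Set against that number, the blind forecast of 36.0 kcal/mol for the barrier in electronic energy above the minimum at the reactant end of the path at ωB97M-V/def2-TZVP//B3LYP-D3(BJ)/def2-SVP in the gas phase was 15.7 kcal/mol too low.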